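Begin with the groups that sit on the reacting atoms in `O=C(C[N+:6]([B-:7](F)(F)[CH2:3][CH:8]=[CH2:1])=[CH2:5])C(F)(F)F>>O=C(C[N:6]([B:7](F)F)[CH2:5][CH2:1][CH:8]=[CH2:3])C(F)(F)F`. As drawn, from left to right, this step is a transfer of the allyl group from boron to the imine carbon within the adduct of an allylborane with an imine, over a ring of six, giving an aminoborane.

What does boron carry in `[CH2:1]=[CH:8][CH2:3][B-:7](F)(F)[N+:6](=[CH2:5])CC(=O)C(F)(F)F`? B7 bears two fluorines, the nitrogen N6 and the allyl group, joined through its methylene carbon C3, and B7 has the formal negative charge. And the nitrogen? N6 has the formal positive charge. It is double-bonded to C5, a bare methylene carbon with nothing on it but two hydrogens, and its third substituent is a methylene group next to a ketone carbonyl, which in turn carries a trifluoromethyl group. Where does the allyl group end? It ends in C1, a methylene carbon double-bonded to C8, and C8, which has one hydrogen, is single-bonded to C3.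

Which bonds must change? C1-C5 forms and C3-B7 breaks. Inside the allyl group, C1-C8 drops to a single bond and C8-C3 rises to a double bond. N6-C5 drops to a single bond. What is new in the product, `[CH2:3]=[CH:8][CH2:1][CH2:5][N:6](CC(=O)C(F)(F)F)[B:7](F)F`? A chain of four carbons, C5, C1, C8 and C3, now hangs on N6 and ends in the methylene carbon C3, B7 bears two fluorines and N6 alone, and neither N6 nor B7 has a formal charge.

On geometries from B3LYP-D3(BJ)/def2-SVP throughout: electronic energies in the gas phase, with barriers from the reactant at its lowest located minimum. The path computed for this step runs through the boat saddle point. From B3LYP-D3(BJ)/def2-SVP to ωB97M-V/def2-TZVP this step's barrier goes from 9.6 kcal/mol to 12.1 kcal/mol: by +2.5 kcal/mol. Its class, 192 steps computed alike, has a median of +3.8 kcal/mol for that change, with eight of ten from +2.8 kcal/mol to +4.7 kcal/mol: this step lies under the lower end of that span. For a next step of this class computed alike, add the class's median to its barrier at B3LYP-D3(BJ)/def2-SVP and allow 1.0 kcal/mol either way for the barrier at ωB97M-V/def2-TZVP: for eight of ten or more of the counted steps the allowance was enough. Left as it stands, this step's 9.6 kcal/mol at B3LYP-D3(BJ)/def2-SVP lies 2.5 kcal/mol from its barrier at ωB97M-V/def2-TZVP; the sum with the median, 13.4 kcal/mol, is 1.3 kcal/mol off, outside the allowance. The 192 steps counted include this step.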